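The question is which bonds of this beta-lactone change in the step and what stands at its reacting atoms. The structures are `O=[C:5]1[CH2:1][C@:6](c2ccccc2)(C2CC2)[O:7]1>>O=[C:5]=[O:7].c1ccc([C:6](C2CC2)=[CH2:1])cc1`, with a phenyl group and a cyclopropyl group on C6 and a carbonyl oxygen on C5. As drawn, from left to right, this step is a loss of carbon dioxide from a beta-lactone ([2+2] cycloreversion to an alkene). The reactant `O=[C:5]1[CH2:1][C@:6](c2ccccc2)(C2CC2)[O:7]1` is a ring of four atoms in which the methylene carbon C1 joins C5 to C6 and the ring oxygen O7 joins C6 to C5. C6 is a stereocentre as drawn. C1-C5 breaks, which parts the methylene carbon from the carbonyl carbon. C6-O7 breaks, which parts the ring oxygen from the carbon that bears the phenyl and cyclopropyl groups. C1-C6 rises to a double bond, and O7-C5 rises to a double bond. Two molecules stand on the right: carbon dioxide, `O=[C:5]=[O:7]`, in which C5 lies between O7 and the former carbonyl oxygen, and the alkene `[CH2:1]=[C:6](c1ccccc1)C1CC1`, with C1 as its methylene end and C6 as its substituted end. Barriers are heights above the reactant at its lowest located minimum; the barriers told here are electronic energies, all at B3LYP-D3(BJ)/def2-SVP; the structures are the gas-phase ones throughout, and a solvent model is laid on them in single-point calculations. This step has a barrier of 29.6 kcal/mol in the gas phase and one of 21.0 kcal/mol in a conductor-like polarizable continuum model of acetonitrile: the change of medium shifts the barrier by -8.6 kcal/mol. Among the steps counted for the class, 172 in all, eight of ten shifts lie from -6.8 kcal/mol to -0.6 kcal/mol, around a median of -4.1 kcal/mol; this step is one of the counted; it lies below that span. When a further step of the class is taken up, take 4.1 kcal/mol off the value in the gas phase, and the result estimates that step's barrier in the conductor-like model of acetonitrile; the margin on that is 3.5 kcal/mol (so far does the span reach from its median); the margin tells how well the one medium's barrier can stand in for the other's, nothing on the continuum model's accuracy; with 3.5 kcal/mol of margin on 4.1 kcal/mol, eight cases of ten share the sign of the shift, while its size runs from -6.8 kcal/mol to -0.6 kcal/mol. Taking this step as the case, 29.6 kcal/mol less 4.1 kcal/mol is 25.5 kcal/mol; in the conductor-like model of acetonitrile the calculation finds 21.0 kcal/mol, and that leaves 4.5 kcal/mol, outside the margin; without the 4.1 kcal/mol of the rule the gap is 8.6 kcal/mol.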